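`CO[C:6]1=[C:3](C=O)[CH2:2][O:1][C:9](=O)[CH2:8]1`

C8-C9 and C2-O1 are the two bonds that have to break in `CO[C:6]1=[C:3](C=O)[CH2:2][O:1][C:9](=O)[CH2:8]1>>CO[C:6]([C:3](C=O)=[CH2:2])=[CH2:8].O=[C:9]=[O:1]`. As drawn, from left to right, this step is a retro-hetero-Diels-Alder loss of carbon dioxide from a 3,6-dihydro-2-pyranone to a diene. The reactant `CO[C:6]1=[C:3](C=O)[CH2:2][O:1][C:9](=O)[CH2:8]1` is a cyclic ester with a ring of six atoms: C6, C3, C2, O1, C9 and C8. C9 is the ester carbonyl carbon, with its doubly bonded oxygen outside the ring, the ring oxygen O1 on one side and C8 on the other. C2 and C8 are methylene carbons, and each stands next to one end of the ring double bond C6-C3. C6 bears a methoxy group. C3 bears a formyl group. C9 leaves C8 and O1 leaves C2, and the pair departs as `O=[C:9]=[O:1]`, in which O1-C9 rises to a double bond. The diene `[CH2:2]=[C:3](C=O)[C:6](=[CH2:8])OC` is an open chain of C8, C6, C3 and C2 with a methylene carbon at each end. In it, C8-C6 rises to a double bond, C3-C2 rises to a double bond, and C6-C3 drops to a single bond. The zero of every barrier is the reactant at its lowest located minimum; one level serves throughout, B3LYP-D3(BJ)/def2-SVP, and the energies are electronic; a solvent model enters by single points alone, on the geometries optimised in the gas phase. For this step the calculation gives a barrier of 33.8 kcal/mol in the gas phase and of 32.8 kcal/mol in a conductor-like polarizable continuum model of toluene, a shift of -1.0 kcal/mol with the change of medium. Across the 493 steps counted in this class, the barrier shifts by a median of -1.2 kcal/mol, in eight of ten steps by -2.2 kcal/mol to -0.4 kcal/mol; this step belongs to those counted and lies within that span. Where a further step of this class comes in, its barrier in the gas phase less 1.2 kcal/mol stands for the one in the conductor-like model of toluene, the margin being 1.0 kcal/mol (so far does the span reach from its median); the margin takes up the spread of the shift: how near a continuum model comes to a real solvent is another matter; the margin of this class is larger than half of its median shift (1.0 kcal/mol against 1.2 kcal/mol): in eight of ten counted steps the barrier shifts the same way, by -2.2 kcal/mol at one end and -0.4 kcal/mol at the other. On the present step 33.8 kcal/mol less 1.2 kcal/mol comes out at 32.6 kcal/mol; the barrier computed in the conductor-like model of toluene is 32.8 kcal/mol, so that 0.2 kcal/mol lies between the two, inside the margin; without the 1.2 kcal/mol of the rule the gap is 1.0 kcal/mol.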